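`[H]/[N:6]=[C:5](\N)[C:4](C)(N)[C:3](=O)O`

Study notes, this step, drawing first. C4 carries a methyl group, an amino group and a carboxylic acid group whose carbon is C3, and its fourth bond goes to C5, so C4 is a quaternary carbon. C5 carries a second amino group and a double bond to N6, and N6 bears one hydrogen; C5 and its two nitrogens make up an amidine. The whole step as drawn is `[H]/[N:6]=[C:5](\N)[C:4](C)(N)[C:3](=O)O>>C/[C:4](N)=[C:5](\N)[NH:6][C:3](=O)O`.

Its class: steps of two public data sets, computed anew, in which bonds between the same elements form, break and change their order in the same pattern.

Left of the arrow stands `[H]/[N:6]=[C:5](\N)[C:4](C)(N)[C:3](=O)O`, right of it `C/[C:4](N)=[C:5](\N)[NH:6][C:3](=O)O`: both sides hold the same atoms, and nothing comes in or leaves. One bond forms and one breaks. The bond that forms is N6-C3, between the imine nitrogen and the carboxyl carbon. C3-C4 breaks, and that carbon keeps both of its oxygens. C5-C4 rises to a double bond. N6-C5 drops to a single bond. The four labelled atoms are the whole reacting set, and at the saddle point they form a ring of four atoms. As drawn, the methyl group and the two amino groups are spectators, each staying on the carbon that held it. The hydrogen on N6 stays put as well. What is new in the product is a carbamic acid unit, with N6 bearing the carboxyl carbon, its hydrogen and C5, and a carbon-carbon double bond between C4 and C5.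

Barriers from the minimum at the reactant end of the path, in electronic energy, in the gas phase, on geometries optimised at B3LYP-D3(BJ)/def2-SVP.

At B3LYP/def2-SVP this step's barrier is 44.9 kcal/mol, at B3LYP-D3(BJ)/def2-SVP 45.8 kcal/mol: a move by +0.9 kcal/mol.

That move has a median of -0.1 kcal/mol in its class (282 steps computed alike) and runs from -0.8 kcal/mol to +0.5 kcal/mol in eight of ten: this step lies over the upper end of that span.

Between B3LYP/def2-SVP and B3LYP-D3(BJ)/def2-SVP the class's median move is small, -0.1 kcal/mol: on a next step of this class computed alike it is the allowance that counts: 0.7 kcal/mol around the barrier at B3LYP/def2-SVP with the median added, as in eight of ten or more of these steps.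

This step's own sum, 44.8 kcal/mol, misses its barrier at B3LYP-D3(BJ)/def2-SVP by 1.0 kcal/mol: more than the allowance; taken as it is, the barrier at B3LYP/def2-SVP misses that at B3LYP-D3(BJ)/def2-SVP by 0.9 kcal/mol; this step is one of the 282 steps counted.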